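`CS[C:2](=[S:9])[O:8][c:1]1ccc(OC(C)C)cc1>>CS[C:2]([S:9][c:1]1ccc(OC(C)C)cc1)=[O:8]`

`CS[C:2](=[S:9])[O:8][c:1]1ccccc1>>CS[C:2]([S:9][c:1]1ccccc1)=[O:8]`

The two reactions drawn here belong to one class: read from left to right, each is a 1,3 shift of an aryl group from oxygen to sulfur in O-aryl thiono compounds.

Both reactions share one reacting unit. The central carbon C2 carries a methylsulfanyl group, a doubly bonded sulfur S9 and a singly bonded oxygen O8, and O8 joins C2 to C1, a carbon of a benzene ring. The isopropoxy member and the hydrogen member each have this arrangement, and the bond changes are the same in both. C1-S9 forms and C1-O8 breaks. C2-S9 drops to a single bond, and O8-C2 rises to a double bond. The methylsulfanyl group stays on C2, and neither its methyl carbon nor its sulfur has a bond that forms or breaks as drawn.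

The two molecules differ in one group, at the ring carbon para to C1. In the isopropoxy member that carbon bears an isopropoxy group, joined through its oxygen; in the hydrogen member it bears a hydrogen atom. This carbon takes part in no bond change and is bonded to no atom that does: it lies further off, across the ring from C1. The other ring positions carry hydrogen atoms in both molecules. In each product, C2 is doubly bonded to O8 and singly bonded to S9 and to the methylsulfanyl sulfur, and S9 carries the aryl ring, with the isopropoxy group para to C1 in the product of the isopropoxy member.

Either member's barrier starts from the reactant at its lowest located minimum; no structure is optimised anew in the solvent model: the geometries are the gas-phase ones; all barriers here are electronic energies from one level, B3LYP-D3(BJ)/def2-SVP; at 1.0 kcal/mol or less a gap counts as too close to call. The barriers in the gas phase are 42.3 kcal/mol for the isopropoxy member and 40.4 kcal/mol for the hydrogen member: the two lie 1.9 kcal/mol apart, and the hydrogen member has the lower barrier. In a conductor-like polarizable continuum model of toluene one finds a barrier of 42.8 kcal/mol for the isopropoxy member and of 40.9 kcal/mol for the hydrogen member; the gap is 1.9 kcal/mol, and the lower barrier is the hydrogen member's. From the gas phase to the conductor-like model of toluene the isopropoxy member's barrier moves by +0.5 kcal/mol and the hydrogen member's by +0.5 kcal/mol; the gap, the hydrogen member's barrier less the isopropoxy member's, stays at -1.9 kcal/mol: unchanged to the tenth. Among 160 counted pairs that 145 reactions of the class form, the same change of medium moves a barrier by 0.2 kcal/mol in the median and a pair's gap by 0.1 kcal/mol, sizes without sign; eight of ten gaps move by 0.3 kcal/mol or less; where the gap is called in the gas phase, in 41 pairs, the order holds in the conductor-like model of toluene in 33, turns in none and is too close to call in 8; this pair is among those counted. With a further pair of the class in view, take the gap in the gas phase as the estimate of the gap in the conductor-like model of toluene, usually to within 0.3 kcal/mol; the barriers themselves move at least twice as far: 0.2 kcal/mol in the median against 0.1 kcal/mol; these numbers leave aside how near the continuum model comes to the truth. This pair's gap moves by 0.0 kcal/mol, within the allowance of 0.3 kcal/mol; and the order stands: the lower barrier is the hydrogen member's in the gas phase and in the conductor-like model of toluene.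

How often such an estimate holds was counted on some computed cases of the class; for further cases it may hold less often.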